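`CC(C)O[C:9](=[CH2:2])[CH2:4][O:7][S@@:1](C)=O`

Five atoms form the ring in which the bonds change: S1, O7, C4, C9 and C2. They stand in this step: `CC(C)O[C:9](=[CH2:2])[CH2:4][O:7][S@@:1](C)=O>>CC(C)O[C:9]([CH2:2][S@:1](C)(=O)=[O:7])=[CH2:4]`. The step drawn here, read from left to right, is a [2,3] rearrangement of an allyl sulfinate to an allyl sulfone.

Read the drawing atom by atom. In the reactant, O7 is bonded to both C4 and S1, and C2 is the terminal methylene carbon, doubly bonded to C9. C9 carries the isopropoxy group on both sides of the arrow, and S1 keeps its methyl group and its other oxygen. C2-S1 is the new bond, and C4-O7 breaks. One bond forms and one breaks, then, and the rest of the ring has to adjust. C2-C9 drops to a single bond, C9-C4 rises to a double bond, and O7-S1 gains double-bond character.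

The drawing says nothing about cost, and a careful reader asks what has to be known. How high does the saddle point stand over the reactant? Does that height depend on the method used to price one fixed set of structures? And where does the path finish relative to its start?

Any figure needs its terms: the setting, unless another is named: electronic energy, ωB97M-V/def2-TZVP//B3LYP-D3(BJ)/def2-SVP, the gas phase; a barrier is measured from the reactant at its lowest located minimum. The calculation gives this step a 41.8 kcal/mol barrier above the reactant at its lowest located minimum, in electronic energy at ωB97M-V/def2-TZVP//B3LYP-D3(BJ)/def2-SVP in the gas phase.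

Does that figure belong to the saddle point alone, or does it move with the method? Level after level on the same structures (the saddle point and the minima on both sides, from B3LYP-D3(BJ)/def2-SVP), the barrier in electronic energy above the reactant at its lowest located minimum in the gas phase reads 39.5 kcal/mol at B3LYP-D3(BJ)/def2-SVP, 44.6 kcal/mol at ωB97X-D/6-311+G(d,p), 40.4 kcal/mol at ωB97X-D/def2-TZVP and 41.8 kcal/mol at ωB97M-V/def2-TZVP. The next thing to ask is how each level sits against the one that produced the geometries. For the first comparison, going from B3LYP-D3(BJ)/def2-SVP to ωB97X-D/6-311+G(d,p)//B3LYP-D3(BJ)/def2-SVP, in electronic energy in the gas phase, raises the barrier, counted from the reactant at its lowest located minimum, by 5.1 kcal/mol. For the second, going from B3LYP-D3(BJ)/def2-SVP to ωB97X-D/def2-TZVP//B3LYP-D3(BJ)/def2-SVP, in electronic energy in the gas phase, moves the barrier, counted from the reactant at its lowest located minimum, by 0.9 kcal/mol, which counts as about the same.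

That leaves the question of where the step leads. The path ends with a 6.4 kcal/mol reaction energy between the minima at the two ends of the path, in electronic energy at B3LYP-D3(BJ)/def2-SVP in the gas phase. The same path shows a -7.3 kcal/mol reaction energy between the minima at the two ends of the path, in electronic energy at ωB97M-V/def2-TZVP//B3LYP-D3(BJ)/def2-SVP in the gas phase.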